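We have two bonds to make, and bond order to give up elsewhere, in `[CH:9]#[N+:5][NH-:3].C/[N:1]=[CH:8]/c1cccc(OC(F)(F)F)c1>>C[N:1]1[CH:9]=[N:5][NH:3][C@H:8]1c1cccc(OC(F)(F)F)c1`. C9-N1 forms and N3-C8 forms. Read off the drawing, C9-N5 goes from a triple bond to a double bond, and N1-C8 drops to a single bond. N1, C9, N5, N3 and C8 then make up a five-membered ring in the product, with the methyl group on N1 and the substituted benzene ring on C8. As drawn, from left to right, this step is a 1,3-dipolar cycloaddition of a nitrile imine to an imine.

So the question on our board looks plain: how high is the saddle point on the way to this ring? But when we say "the barrier", which number do we mean? Which kind of energy, counted from where, at which level, in which medium? And how far does the number move when we change one of these choices?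

Let us fix a convention before we write anything down: what follows is electronic energy at ωB97M-V/def2-TZVP on geometries from B3LYP-D3(BJ)/def2-SVP in the gas phase, with each barrier counted from the complex of the two partners, wherever nothing else is named. On that convention the step has a barrier that comes to 11.6 kcal/mol above the complex of the two partners, in electronic energy at ωB97M-V/def2-TZVP//B3LYP-D3(BJ)/def2-SVP in the gas phase.

Now we keep the saddle point and go through the kinds of energy, one at a time. With zero-point energy, the step has a barrier that comes to 12.3 kcal/mol above the complex of the two partners, in electronic energy with zero-point energy at ωB97M-V/def2-TZVP//B3LYP-D3(BJ)/def2-SVP in the gas phase. With enthalpy, we write down a barrier that comes to 11.2 kcal/mol above the complex of the two partners, in enthalpy at ωB97M-V/def2-TZVP//B3LYP-D3(BJ)/def2-SVP in the gas phase. Free energy is next on the board, and there the step has a barrier that comes to 14.8 kcal/mol above the complex of the two partners, in free energy (harmonic, 1 atm) at ωB97M-V/def2-TZVP//B3LYP-D3(BJ)/def2-SVP in the gas phase. With the low modes treated after Grimme, we arrive at a barrier that comes to 13.9 kcal/mol above the complex of the two partners, in free energy (low modes after Grimme, 1 atm) at ωB97M-V/def2-TZVP//B3LYP-D3(BJ)/def2-SVP in the gas phase.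

The standard state of a free energy for dissolved species is the fixed concentration to which every species is referred. On that footing, the harmonic treatment gives a barrier that comes to 14.8 kcal/mol above the complex of the two partners, in free energy (harmonic, 1 M) at ωB97M-V/def2-TZVP//B3LYP-D3(BJ)/def2-SVP in the gas phase. The treatment after Grimme gives a barrier that comes to 13.9 kcal/mol above the complex of the two partners, in free energy (low modes after Grimme, 1 M) at ωB97M-V/def2-TZVP//B3LYP-D3(BJ)/def2-SVP in the gas phase.

Next we leave the geometries alone and change the method that prices them. Level after level on the same structures (the saddle point and the minima on both sides, from B3LYP-D3(BJ)/def2-SVP), the barrier in electronic energy above the complex of the two partners in the gas phase reads 10.8 kcal/mol at B3LYP-D3(BJ)/def2-SVP, 12.1 kcal/mol at M06-2X/6-31G(d), 13.3 kcal/mol at ωB97X-D/def2-TZVP and 11.6 kcal/mol at ωB97M-V/def2-TZVP. Set against the level of the geometries, in electronic energy in the gas phase, the change from B3LYP-D3(BJ)/def2-SVP to M06-2X/6-31G(d)//B3LYP-D3(BJ)/def2-SVP raises the barrier, counted from the complex of the two partners, by 1.3 kcal/mol. Likewise, in electronic energy in the gas phase, the change from B3LYP-D3(BJ)/def2-SVP to ωB97X-D/def2-TZVP//B3LYP-D3(BJ)/def2-SVP raises the barrier, counted from the complex of the two partners, by 2.5 kcal/mol.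

Last on the board comes the surrounding medium, taken three ways. The barrier, counted from the complex of the two partners, moves by 0.2 kcal/mol on the way from the gas phase into the SMD (solvation model based on density) continuum model of acetonitrile, at B3LYP-D3(BJ)/def2-SVP, in electronic energy: the two values count as about the same. Then, the barrier, counted from the complex of the two partners, moves by 0.4 kcal/mol on the way from the gas phase into the SMD (solvation model based on density) continuum model of toluene, at B3LYP-D3(BJ)/def2-SVP, in electronic energy: the two values count as about the same. And the barrier, counted from the complex of the two partners, moves by 0.6 kcal/mol on the way from the gas phase into a conductor-like polarizable continuum model of toluene, at B3LYP-D3(BJ)/def2-SVP, in electronic energy: the two values count as about the same.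

That leaves the place where the step leads, the closed ring. The step has a reaction energy that comes to -48.0 kcal/mol between the minima at the two ends of the path, in electronic energy at B3LYP-D3(BJ)/def2-SVP in the gas phase. The step has a reaction energy that comes to -55.2 kcal/mol between the minima at the two ends of the path, in electronic energy at ωB97M-V/def2-TZVP//B3LYP-D3(BJ)/def2-SVP in the gas phase.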